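`N[CH:2]=[O:8].N/[CH:1]=[CH:4]\N`

The bonds to deal with are C2-C4, O8-C1, C4-C1 and C2-O8, all in `N[CH:2]=[O:8].N/[CH:1]=[CH:4]\N>>N[C@H:2]1[O:8][C@H:1](N)[CH:4]1N`. Sorted by what happens to the bonds, this step stands with steps that start from two molecules, from a public data set, recomputed alike, in which likewise a carbon-carbon bond forms, a carbon-oxygen bond forms, a carbon-carbon double bond becomes a single bond and a carbon-oxygen double bond becomes a single bond. In the steps of one class the same bonds change and the same ones share an atom; the members have at most 10 non-hydrogen atoms. On the left stand two small molecules. `N[CH:2]=[O:8]` is formamide: C2 carries an amino group and a hydrogen and is double-bonded to O8. `N/[CH:1]=[CH:4]\N` is an ethene with one amino group on each alkene carbon, drawn cis: C1 and C4 each carry an amino group and a hydrogen, and C4-C1 is the double bond. Neither partner holds a ring or a formal charge. The carbon of formamide, C2, meets C4, and its oxygen, O8, meets C1: C2-C4 forms and O8-C1 forms. C4-C1 drops to a single bond, and C2-O8 drops to a single bond. At the saddle point the reacting atoms form a ring of four atoms. The product `N[CH:4]1[C@@H:2](N)[O:8][C@@H:1]1N` holds a new four-membered ring, an oxetane of three carbons and one oxygen; C2 and C1 now each bear O8, an amino group and a hydrogen, and C4 between them bears an amino group and a hydrogen. Counted from the separated molecules: electronic energies, gas phase, geometries from B3LYP-D3(BJ)/def2-SVP throughout. At M06-2X/def2-TZVP this step's barrier is 37.7 kcal/mol, at ωB97M-V/def2-TZVP 36.4 kcal/mol: a move by -1.3 kcal/mol. Its class, 193 steps computed alike, has a median of -1.5 kcal/mol for that change, with eight of ten from -2.3 kcal/mol to -0.9 kcal/mol: this step lies inside that span. For a next step of this class computed alike, add the class's median to its barrier at M06-2X/def2-TZVP and allow 0.8 kcal/mol either way for the barrier at ωB97M-V/def2-TZVP: eight of ten or more of the counted steps lay inside. If nothing is added, this step's barrier at M06-2X/def2-TZVP is 1.3 kcal/mol off the one at ωB97M-V/def2-TZVP; the class's median added gives a sum of 36.2 kcal/mol, 0.2 kcal/mol away: within the allowance. The 193 steps counted include this step.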